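`O=[c:1]1[o:3][c:9](-c2ccc(F)cc2)[n:7][s:8]1`

The fluorophenyl group sits on C9, the ring carbon that is joined to O3 and N7. C1, on the other side of O3, carries the exocyclic oxygen as a carbonyl and is joined to S8, and S8 in turn is joined to N7. The ring is five-membered and holds one oxygen, one sulfur and one nitrogen. The reaction as drawn is `O=[c:1]1[o:3][c:9](-c2ccc(F)cc2)[n:7][s:8]1>>O=[C:1]=[O:3].Fc1ccc([C:9]#[N+:7][S-:8])cc1`. The step drawn here, read from left to right, is a loss of carbon dioxide from a 1,3,4-oxathiazol-2-one to a nitrile sulfide. The drawing shows two bonds that break, C9-O3 and S8-C1. The fluorophenyl group stays on C9, and the exocyclic oxygen stays on C1.

Which of the two bonds should give way first? The forecaster reasoned that S8-C1 was a long, soft bond. It expected the carbonyl carbon C1 to help that cleavage by moving toward the straight shape of carbon dioxide. The forecaster pictured C9-O3 as the shorter, stronger bond, and it expected that bond to snap later. So S8-C1 should stretch first, with C9-O3 following.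

How many stages should that take, and where should the saddle point sit? The forecaster concluded that C9-O3 would follow in the same motion, which would make a single stage. The transition state should sit near the middle of the path.

How high should the climb be? The forecaster judged the reactant to be well stabilised by its ring. It thought the fluorophenyl group on C9 would lower the barrier only slightly, and it guessed a figure.

Now the calculation. What follows is electronic energy at B3LYP-D3(BJ)/def2-SVP in the gas phase wherever nothing else is named, with each barrier counted from the minimum at the reactant end of the path. In the same way, by bond order is meant the Wiberg bond order in the IAO basis, by charge the IAO charge.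

Where does the transition state lie? The transition state lies at 48% of the stretch of the path in which the bonds change. The bonds to watch there are C9-O3 and S8-C1: 48% into the stretch of the path in which the bonds change, the electronic energy at B3LYP-D3(BJ)/def2-SVP in the gas phase stands at 34.2 kcal/mol above the minimum at the reactant end of the path; C9-O3 is 2.05 Å long (bond order 0.27), S8-C1 is 2.20 Å long (0.52). The place of the saddle point by bond order: the blind forecast that the transition state would be central does not hold: the two breaking bonds have made 62% of their change in bond order at the transition state, on average: by that measure (under 40% early, over 60% late) it is late; where it lies on the way, in per cent of the stretch, is another measure.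

How high is that climb? The calculation arrives at a barrier in electronic energy above the minimum at the reactant end of the path at ωB97M-V/def2-TZVP//B3LYP-D3(BJ)/def2-SVP in the gas phase that comes to 41.8 kcal/mol. Beside it stands a barrier in electronic energy above the minimum at the reactant end of the path at B3LYP-D3(BJ)/def2-SVP in the gas phase that comes to 34.2 kcal/mol. The blind forecast of 33.0 kcal/mol for the barrier in electronic energy above the minimum at the reactant end of the path at B3LYP-D3(BJ)/def2-SVP in the gas phase lies 1.2 kcal/mol under the calculated value and counts as a hit.

Do the two bonds change together or one after the other? The blind forecast that S8-C1 would change before C9-O3 along the path does not hold: along the path S8-C1 lags behind C9-O3. In figures, C9-O3 reaches half of its change at 32% of the stretch of the path in which the bonds change, and S8-C1 reaches half of its change at 48% of that stretch.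

How many stages does the path run through? The blind forecast that the path would run in one stage holds: the path has a single stage.

What do C9-O3 and S8-C1 look like past the saddle point? 74% into the stretch of the path in which the bonds change, the electronic energy at B3LYP-D3(BJ)/def2-SVP in the gas phase stands at 28.2 kcal/mol above the minimum at the reactant end of the path; C9-O3 is 2.30 Å long (bond order 0.07), S8-C1 is 2.45 Å long (0.26). The point at 74% of that stretch is not the path's end: its energy stands 19.4 kcal/mol above the minimum at the product end of the path. The calculation gives an 8.8 kcal/mol reaction energy in electronic energy between the minima at the two ends of the path at B3LYP-D3(BJ)/def2-SVP in the gas phase.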